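`[Au+:8]<-1(<-[C:5](C)#[C:2]1c1c(c(cc(c1)-c1ccc(cc1)Br)NC(=[O:1])c1ccccc1)[NH2:7])<-[C:3]1N(c2c(cc(C)cc2C)C)CCN1c1c(cc(cc1C)C)C`

I start with what stays put. Gold keeps C3 on both sides, and the bromophenyl and benzamide groups keep their places on the aniline ring. Here is the step: `[Au+:8]<-1(<-[C:5](C)#[C:2]1c1c(c(cc(c1)-c1ccc(cc1)Br)NC(=[O:1])c1ccccc1)[NH2:7])<-[C:3]1N(c2c(cc(C)cc2C)C)CCN1c1c(cc(cc1C)C)C>>[Au:8](<-[C:3]1N(c2c(cc(C)cc2C)C)CCN1c1c(C)cc(cc1C)C)[C:2]1c2cc(-c3ccc(Br)cc3)cc(c2[NH2+:7][C:5]=1C)NC(=[O:1])c1ccccc1`. What happens here is the attack of an ortho heteroatom on an aryl alkyne bound to gold. What sits on the metal? The ligands on Au8 at the start include a dimesityl imidazolidinylidene carbene. The partner on gold is the alkyne, held side-on through C2 and C5. C2 carries the aniline ring and C5 carries a methyl group. N7 bears H7a and H7b, and its ring carbon stands next to the one bearing the amide nitrogen. O1 is the amide oxygen. The system is a singly charged cation, taken without a counterion. OrbMol v2 (a neural network potential) supplied energies and structures. As drawn, C5-N7 forms, and Au8-C5 breaks. In the end form, gold sits on C2, and a five-membered ring holds C2, C5, N7 and two aniline ring carbons. N7 keeps H7a and H7b and carries the charge.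

The forecaster had the structures, the type of step, the method and a remark on the start, and no number. The forecaster pictured the cationic gold pulling density from the alkyne and slipping toward C2, which left C5, with its methyl group to help carry positive charge, open to N7. It judged that slippage favourable, as gold ended up on the carbon bearing the aryl ring. It rated the aniline a modest nucleophile, its lone pair partly shared with the ring and its density reduced further by the aryl bromide and the amide. It also saw the five-membered ring forcing N7 in at a poor angle and bending the alkyne hard, and it counted lost contacts from the starting minimum as part of a moderate barrier. For the end it pictured an ammonium that still held its proton, its charge poorly spread but helped by O1 reaching H7a or H7b. With a pi bond turned into a sigma bond and a ring formed that it mistook for aromatic-like (the ammonium N7 has no lone pair to complete a sextet), it settled on a mildly downhill step. It placed the saddle point moderately advanced, with gold sliding onto C2.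

OrbMol v2 was fitted to ωB97M-V/def2-TZVPD; a small network trained at that level on similar steps corrected its electronic energies. Now I turn to the energies. Zero-point energy is left out of the electronic energies. Values are gas-phase electronic energy, counted from the first minimum, where nothing else is named. I read a 9.5 kcal/mol barrier in electronic energy. The path began from a single starting conformer. For the barrier in electronic energy the forecast stood at 13.0 kcal/mol, 3.5 kcal/mol too high. I set 9.8 kcal/mol as the free energy of activation at 298 K and one atmosphere (Grimme's treatment of low modes) beside it. The thermal terms stem from the potential without the correction. The end lies 16.4 kcal/mol below the start in electronic energy. In free energy at 298 K the end lies at -12.3 kcal/mol against the start. On the end minus the start in electronic energy the forecaster named -6.0 kcal/mol, which is 10.4 kcal/mol too high. I add 25.9 kcal/mol in electronic energy for the reverse step to my list.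

Now the geometry. How far has N7 come? At the top of the barrier C5-N7 is 2.35 Å, in the final form 1.50 Å. For C5-N7 in the transition state the guess stood at 2.00 Å, 0.35 Å too short. And how far has gold left C5? Au8-C5 comes to 2.63 Å at the top of the barrier, against 2.23 Å in the starting form and 3.05 Å in the final form. For Au8-C5 at the saddle point the guess was 2.62 Å, 0.01 Å too short. Where does gold go? At the top of the barrier Au8-C2 reads 2.08 Å; it is 2.23 Å in the starting form and 2.04 Å in the final form. The angle Au8-C2-C5 runs from 74° in the starting form to 101° at the top of the barrier and to 128° in the final form. The angle C3-Au8-C2 moves from 177° at the top of the barrier to 179° in the final form. What happens to the alkyne link? At the top of the barrier C2-C5 measures 1.25 Å; it is 1.23 Å in the starting form and 1.34 Å in the final form. And what does O1 do? In the starting form the contact H7a···O1 is 1.9 Å, at the top of the barrier 3.2 Å, in the final form 2.9 Å. The contact H7b···O1 is 1.9 Å at the top of the barrier, against 3.5 Å in the starting form and 1.8 Å in the final form.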